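What barrier does the step `N#[C:7][CH:9](N)[C:1](=O)[NH2:6]>>N[CH:9]=[C:1]=O.N#[C:7][NH2:6]` have in two kinds of calculation, where does it stand among the steps of its class, and what carries over to a next step of that class?

The bond N6-C7 has to be made, and the bonds C9-C7 and C1-N6 have to be broken. What changes in this step is this: a carbon-nitrogen bond forms, a carbon-carbon bond breaks, a carbon-nitrogen bond breaks and a carbon-carbon single bond becomes a double bond; the class of this step holds steps that start from one molecule, taken from two public data sets and computed anew, that share one pattern of such changes with it. Of a structure only the changing bonds, and which of them have an atom in common, decide on membership; 10 non-hydrogen atoms is the largest member's size.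

The reactant `N#[C:7][CH:9](N)[C:1]([NH2:6])=O` is a primary amide with a cyano group and an amino group on the carbon next to the carbonyl. C1 is the carbonyl carbon, bearing the oxygen, the amide nitrogen N6 and C9. C9 bears the amino group, one hydrogen, the cyano carbon C7 and C1. N6 bears two hydrogens, and C7 is triply bonded to its nitrogen. The reacting atoms are C1, N6, C7 and C9, and at the saddle point they form a ring of four atoms. Two molecules come out. One is cyanamide, `N#[C:7][NH2:6]`, where the new bond N6-C7 joins the former amide nitrogen to the cyano carbon. The other is an aminoketene, `N[CH:9]=[C:1]=O`, where C9-C1 rises to a double bond: C9 now bears the amino group and one hydrogen, and C1 bears C9 and the oxygen.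

The geometries come from B3LYP-D3(BJ)/def2-SVP; the barriers, electronic energies in the gas phase, count from the minimum at the reactant end of the path. From B3LYP-D3(BJ)/def2-SVP to ωB97M-V/def2-TZVP this step's barrier goes from 82.5 kcal/mol to 85.6 kcal/mol: by +3.1 kcal/mol. Eight of ten of the 419 steps of its class computed alike show a move between +0.7 kcal/mol and +7.7 kcal/mol, with a median of +3.8 kcal/mol: this step lies inside that span. Here the allowance outweighs the class's median move, +3.8 kcal/mol; what carries over to a next step computed alike is the barrier at B3LYP-D3(BJ)/def2-SVP plus the class's median, with an allowance of 3.9 kcal/mol, as an estimate of the barrier at ωB97M-V/def2-TZVP: the sum lay that near in eight of ten or more of the steps counted. This step itself: 82.5 kcal/mol at B3LYP-D3(BJ)/def2-SVP against 85.6 kcal/mol at ωB97M-V/def2-TZVP, 3.1 kcal/mol apart; with the median added 86.3 kcal/mol, 0.7 kcal/mol apart: within the allowance. This step belongs to the 419 steps counted.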